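In `CC(=O)[N-:7][N+:2](C)=[CH2:1].C=CC[CH:5]=[CH2:3]>>C=CC[C@H:5]1[N:7](C(C)=O)[N:2](C)[CH2:1][CH2:3]1`, you have two bonds to make, C1-C3 and N7-C5, and two double bonds, C1-N2 and C3-C5, that each drop to a single bond. As drawn, from left to right, this step is a 1,3-dipolar cycloaddition of an azomethine imine to an alkene. What does the azomethine imine bring? It is a chain of three atoms, C1, N2 and N7. C1 is a methylene end, double-bonded to N2. N2 carries the positive formal charge and a methyl group. N7 carries the negative formal charge and an acetyl group. And the alkene? You have a chain of five carbons with a double bond at each end. The double bond that reacts is C3-C5: C3 is its methylene end, and C5 bears one hydrogen and the allyl group. What do you get? A new five-membered ring closes through C1, C3, C5, N7 and N2. Its two nitrogens are neutral: N2 bears the methyl group and N7 the acetyl group. C1 and C3 are ring methylenes, and C5 is a stereocentre bearing the allyl group and one hydrogen.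

In this class two molecules meet at the saddle point; level, geometries and harmonic frequencies: B3LYP-D3(BJ)/def2-SVP, gas phase; both barriers count from the separated molecules. The zero-point energy is the vibrational energy left at absolute zero; the saddle point's share less the starting point's is added to the electronic barrier. For this step the calculation gives 5.4 kcal/mol in electronic energy and 6.8 kcal/mol with zero-point energy: its correction is +1.4 kcal/mol. The class is counted over 101 steps: their median correction is +1.5 kcal/mol, and four in five of them fall between +1.2 kcal/mol and +1.7 kcal/mol; the step told here lies inside that range. The rule to carry over: electronic barrier plus 1.5 kcal/mol gives the barrier with zero-point energy, within 0.3 kcal/mol for at least four in five counted steps. For this step the sum is 6.9 kcal/mol, the computed barrier 6.8 kcal/mol: a gap of 0.1 kcal/mol, inside the margin.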